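What the forecaster could see was the drawn reaction and the bonds that change: `[cH:6]1c2CCCS(=O)(=O)c2c([c:7]([cH:4]1)NC(=O)Nc1ccc(cc1)Br)O.[CH3:3]>>N(C(=O)Nc1ccc(cc1)Br)[C:7]1C(O)=C2C(CCCS2(=O)=O)=[CH:6][C@@H:4]1[CH3:3]`. What it could not see was any number from the calculation, neither an energy nor a length. The drawing alone shows a good deal. In the reactant, C4 carries a hydrogen and lies in a six-membered aromatic ring between C6 and C7. C7 bears the urea nitrogen, whose far side ends in a bromophenyl group. The ring carbon next to C7 bears the hydroxyl group, and the next ring carbon bears the sulfonyl group of a fused six-membered ring. One bond forms, C4-C3. In the product as drawn, C4 carries both the hydrogen and the methyl carbon, C7-C4 and C4-C6 are single bonds, and the unpaired electron is placed on C7.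

What happens here is an attack of a small carbon radical on a ring carbon of a six-membered aromatic ring.

The forecaster reasoned from the parent addition to benzene. It argued that the strong new bond should offset what the ring gives up. The forecaster reasoned that C4 should be open to attack with only hydrogen on it. It expected the substituents to lower the electronic barrier of the parent somewhat. The forecaster argued that the lone pair of the urea nitrogen could stabilize the developing radical, and that the sulfonyl group could help to delocalize it. Polar effects should be small for the methyl radical, the forecaster judged. Joining two separate species should cost translational and rotational entropy, and the forecaster added that cost to the electronic barrier. The forecaster reasoned that an exergonic step should have an early transition state. It expected the forming bond to stay long, much as in the parent addition.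

In what comes next, the scale is gas-phase free energy (298 K and 1 atm, low modes treated after Grimme), from the separate molecules. The source of structures and energies is OrbMol v2 (a neural network potential).

The two sides of the step differ by a reaction energy of -6.9 kcal/mol between the separate, relaxed molecules of both sides. Between them, the step faces a 16.2 kcal/mol barrier. The blind guess of 16.0 kcal/mol for the barrier turned out 0.2 kcal/mol too low. The path began from one starting conformer.

The geometry can be read in three pictures: reactant, transition state and product. One ring bond at the attacked carbon shows C7-C4 measuring 1.38 Å at the start of the path, C7-C4 measuring 1.41 Å in the transition structure and C7-C4 measuring 1.50 Å at the end of the path. Its neighbour on the other side of C4 shows C4-C6 at 1.39 Å in the path's first minimum, C4-C6 measuring 1.42 Å at the saddle and C4-C6 measuring 1.50 Å in the path's last minimum. The new bond remains, with a C4-C3 separation of 1.54 Å at the end of the path and C4-C3 measuring 2.20 Å at the transition state. The forecast of 2.31 Å for C4-C3 proved 0.11 Å too long. The potential stands in for ωB97M-V/def2-TZVPD. A shift fitted to DFT on similar steps raised the energy of the separated reactants by four tenths of a kcal/mol.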